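Student: What has to happen in `N#[C:1][O:8][C:9](=O)[NH2:2]` for it to give `O=C=O` and `N#CN`?

Tutor: Read the bonds off the drawing. One new bond, N2-C1, forms. Two bonds break, O8-C1 and C9-N2. In the reactant, O8 is the bridge between the cyano carbon C1 and the carbonyl carbon C9, and the amino nitrogen N2 sits on C9. In the products, N2 is bonded to C1, which keeps its triple bond to the terminal nitrogen, and O8 stays with C9, where the single bond C9-O8 rises to a double bond. The whole change reads `N#[C:1][O:8][C:9](=O)[NH2:2]>>O=[C:9]=[O:8].N#[C:1][NH2:2]`.

Now look at which atoms are involved: C1, O8, C9 and N2. They are joined one to the next in the reactant, and the new bond closes them into a ring of four atoms at the transition state. No hydrogen changes its place; the amino group keeps both of its hydrogens.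

That leaves the questions the drawing cannot answer. How long are the three forming and breaking bonds at the saddle point? The calculation gives N2-C1 at 1.62 Å and O8-C1 at 1.58 Å and C9-N2 at 1.54 Å at the transition state.

How far has each bond come? A word on the measures is needed here: charges are IAO charges and bond orders are Wiberg bond orders in the IAO basis, at B3LYP-D3(BJ)/def2-SVP on the data set's geometries. On the new bond, N2-C1 has made 55% of its change in bond order at the transition state. On the two breaking bonds, O8-C1 has made 43% of its change in bond order, and C9-N2 has made 35% of its change in bond order. In absolute terms, the bond order of O8-C1 at the transition state, 0.64, is smaller than that of C9-N2, 0.79. For the bond that stays between the two atoms of the departing product, the calculation gives a C9-O8 bond order of 1.22 at the transition state.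

Does the saddle point look like the reactant or like the products? Averaged over the ring, the three forming and breaking bonds have made 44% of their change in bond order on average at the transition state, and the saddle point is central. How evenly do the bonds share the change? The calculation gives a synchronicity of 0.88 at the transition state.

Where does the charge sit in the ring of four? The calculation finds 0.60 e on C9 at the transition state and 0.22 e on C1, with -0.34 e on O8 and -0.35 e on N2.

Only now do the energies come in, and they need a convention: unless something else is named, an energy here is an electronic energy at B3LYP-D3/TZVP in the gas phase, and a barrier is counted from the reactant as the data set optimised it on its own. The RGD1 data set gives the energies, at B3LYP-D3/TZVP; ours, on the set's geometries, are the bond orders and charges, at B3LYP-D3(BJ)/def2-SVP; the set assigned the saddle point to this reaction with a trained classifier, and it reports no path followed from it at a DFT level.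

How high is the barrier? The calculation gives a 53.1 kcal/mol barrier in electronic energy at B3LYP-D3/TZVP in the gas phase (above the reactant as the data set optimised it on its own). How do the two sides compare? It gives a reaction energy of -17.2 kcal/mol in electronic energy at B3LYP-D3/TZVP in the gas phase (between the molecules of the two sides, each as the data set optimised it on its own). And for the way back, from the two products into the ring of four, it gives a 70.3 kcal/mol reverse barrier in electronic energy at B3LYP-D3/TZVP in the gas phase (above the separate products, each as the data set optimised it on its own).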